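Every bond survives this step: each structure keeps its rings, its substituents and its connections from start to end, and one drawing serves for both. The step, each time, is the passage of two joined aromatic rings through a common plane. What changes is the angle about one bond, and this answer begins with the four ring atoms that flank that bond in each structure. Geometries and energies rest on OrbMol v2 (a neural network potential). Each structure is taken in turn below: first its framework, then the atoms beside its axis, then the contact made during the passage.

First comes molecule A, `Cc1cc[n:7][c:4]2c1c[cH:6][n:2]2-[c:1]1[cH:3]cc(C(C)C)c[c:5]1Br`. Its axis joins the pyrrole nitrogen N2 of a fused bicycle, a five-membered ring sharing an edge with a pyridine ring, to carbon C1 of a benzene ring. The pyridine ring carries a methyl group, its nitrogen N7 is bonded to C4, and the benzene ring carries an isopropyl group opposite C1. Next to the axis of molecule A, C5 bears a bromine, C3 bears a hydrogen, C4 belongs to a fused ring and C6 bears a hydrogen. Going through the plane brings C4 of molecule A past C3 and C6 past C5. Where C4 of molecule A passes C3, the nearest approach is N7···H3 at 2.01 Å. At the top the angle between the two ring planes of molecule A comes to 0°; it is about 60° at the outset and about 60° at the finish.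

Next comes molecule B, `C[O:16][c:12]1cc(F)c[cH:9][c:13]1-[c:11]1[cH:14]ccc[c:15]1/C=N/NCCN1CCC[C@@H](C(=O)O)C1`. Here two benzene rings meet at C13-C11. The ring of C13 also carries a fluorine opposite C13, and the ring of C11 leads through a hydrazone link and a chain of two methylene groups to the nitrogen of a piperidine ring with a carboxylic acid group. Next to the axis of molecule B, C9 bears a hydrogen, C12 bears a methoxy group, C14 bears a hydrogen and C15 bears an alkene or imine carbon. In the flat form of molecule B C12 lines up with C14, and C9 with C15. Where C12 of molecule B passes C14, the nearest approach is O16···H14 at 1.96 Å. The twist about C13-C11 of molecule B reads 4° at the top, against about 65° at the outset and about 60° at the finish.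

Last comes molecule C, `COc1cc(OC)c(C(=O)/C=[CH:17]/[c:25]2ccc[cH:20][c:22]2-[c:19]2[cH:21]ccc3cccc[c:23]32)c(OC)c1`. Its axis joins a benzene ring to a naphthalene unit, with C19 bonded to the ring-fusion carbon C23. The alkene at C17, which holds H17, leads through a carbonyl group to a benzene ring bearing three methoxy groups. Around C22-C19 of molecule C, C25 bears an alkene or imine carbon, C20 bears a hydrogen, C23 belongs to a fused ring and C21 bears a hydrogen. Going through the plane brings C25 of molecule C past C21 and C20 past C23. Where C25 of molecule C passes C21, the nearest approach is H17···H21 at 2.06 Å. The angle between the two ring planes of molecule C is about 80° at the outset, 8° at the top and about 65° at the finish. A turn about C17-C25 of molecule C comes with the motion.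

The potential imitates ωB97M-V with def2-TZVPD. How do the three barriers rank?

Barriers count from the starting minimum, in gas-phase electronic energy. The turn in the first structure costs a 9.6 kcal/mol barrier for molecule A. Each barrier comes from one starting conformer only. The end of molecule A lies at 0.0 kcal/mol against the start, which counts as level. The second structure demands a 14.9 kcal/mol barrier for molecule B. End minus start of molecule B comes to 0.3 kcal/mol, and the two count as level. The third makes a climb of 22.5 kcal/mol to the saddle point for molecule C. The end of molecule C lies 1.2 kcal/mol above the start. Each molecule has one located saddle point here, and more may exist. Read as a set, these climbs settle the ranking. The barriers rise in the order molecule A, molecule B, molecule C. The isopropyl group, the piperidine chain and the trimethoxy benzene ring each belong to one structure of the set. These molecules differ in more than the groups next to the axis.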